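How far along its path does the saddle point of this step lie, and does the step go with its class?

Let us take the drawing as it stands: `CCC/[C:3](C)=[S+:1]/[O-:4].C[C:5]#[C:2]Br>>CCC[C@@:3]1(C)[S:1][O:4][C:5](C)=[C:2]1Br`. Begin with what sits on the atoms that react. In the left-hand molecule, C3 carries a propyl chain and a methyl group, and it is doubly bonded to S1. S1 bears a formal positive charge and holds O4, which bears a formal negative charge and carries nothing else. The methylene end of the propyl chain therefore stands right next to C3. The second molecule is a short alkyne, with a triple bond between C5 and C2. C5 carries a methyl group and C2 carries a bromine atom, and each of these two carbons has that one substituent.

As drawn, from left to right, this step is a 1,3-dipolar cycloaddition of a sulfine (a thiocarbonyl oxide) to an alkyne.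

Now follow the arrow. C3, the carbon with the propyl and methyl groups, meets C2, the carbon with the bromine, and the new bond C3-C2 forms. O4 meets C5, the carbon with the methyl group, and the new bond O4-C5 forms. As drawn, these are the two bonds that form, and no bond breaks outright. C3-S1 drops to a single bond. C2-C5 goes from a triple bond to a double bond. S1-O4 is drawn as a single bond on both sides of the arrow, and the formal charges on S1 and O4 are gone in the product. Read the product round its ring: C3 is bonded to S1, S1 to O4, O4 to C5, C5 to C2, and C2 back to C3. The methyl group stays on C5 and the bromine stays on C2, now at the two ends of the ring's double bond. C3 now holds four different neighbours, the propyl chain, the methyl group, S1 and C2, and the product is drawn with one definite configuration there. At the saddle point, the reacting atoms form a ring of five atoms. A path was followed from that saddle point down to both ends, and your question concerns C3-C2 and O4-C5 along it.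

Counted from the complex of the two partners, the energies are electronic, at B3LYP-D3(BJ)/def2-SVP in the gas phase; how far a bond has come is measured by the share made of its change in Wiberg bond order from end to end of the path. The step has a barrier of 21.2 kcal/mol and a reaction energy of -57.1 kcal/mol. The saddle point has C3-C2 at 2.31 Å (bond order 0.29) and O4-C5 at 2.18 Å (bond order 0.27). The 405 steps of its class, computed alike, have a median of 30% for how far the two forming bonds have come at the saddle point, and eight of ten lie between 28% and 31%; here it is 27% on the mean: this step lies at the lower edge of that span, within a point of its end. Cut in two at their median reaction energy, -57.5 kcal/mol, these steps stand so: the more downhill half has its saddle points at a median of 29%, the other half at 30%: within a point of each other: in this class the two halves do not part; this step is of the less downhill half. Taken class by class, 87 classes computed alike: the classes' saddle points lie at a median of 27% in the third with the most downhill median reaction energies (-107.9 kcal/mol to -31.5 kcal/mol), 39% in the middle third, 51% in the third at the uphill end (-9.5 kcal/mol to +39.7 kcal/mol); this step's class, at -57.5 kcal/mol, belongs to the first third; for related steps textbooks know this direction, the more downhill the earlier the saddle point, as the Hammond postulate. On a next step of this step's class allow for 2 points to either side of the class's median: eight of ten or more of its steps lie within that. Oxidised sulfur needs a larger basis than def2-SVP. On the same geometries the more reliable ωB97M-V/def2-TZVP gives this step a barrier of 27.6 kcal/mol and a reaction energy of -50.3 kcal/mol. At ωB97M-V/def2-TZVP the median reaction energy for this step's class would be about -50 kcal/mol in place of -57.5 kcal/mol.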